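`CC(C)[C:8]([CH:7]=[CH2:3])=[O:1].C1[CH:2]=[CH:5]1>>CC(C)[C:8]1=[CH:7][CH2:3][C@H:2]2C[C@H:5]2[O:1]1`

`c1coc([C:8]([CH:7]=[CH2:3])=[O:1])c1.C1[CH:2]=[CH:5]1>>c1coc([C:8]2=[CH:7][CH2:3][C@H:2]3C[C@H:5]3[O:1]2)c1`

Taken from left to right as drawn, the one reaction is a hetero-Diels-Alder reaction of a heterodiene with an alkene and so is the other.

The isopropyl member and the 2-furyl member differ at one place: the group on C8, isopropyl in the one and 2-furyl in the other. The left-hand side of each reaction holds two separate molecules: a vinyl ketone with the chain C3, C7, C8, O1, and cyclopropene with its ring atoms C2 and C5 joined by the double bond. The right-hand side of each holds one molecule, with a six-membered ring of O1, C8, C7, C3, C2 and C5 fused at C2-C5 to a three-membered ring. Two bonds stand on the right-hand side that the left-hand side lacks: the new bonds C3-C2 and O1-C5. No bond breaks outright; what is gone are three double bonds. C3-C7 drops to a single bond, C8-O1 drops to a single bond and C2-C5 drops to a single bond, while C7-C8 rises to a double bond. The changed group sits directly on C8 on both sides, and C8 is itself an atom whose bonds change: a carbonyl carbon on the left-hand side, and on the right-hand side a ring carbon bonded to O1 and doubly bonded to C7. The 2-furyl group is attached through the ring carbon next to its oxygen.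

A difference of 1.0 kcal/mol or less is too close to call; above that, the lower reaction energy is the more negative or less positive one; the four numbers rest on the structures optimised in the gas phase; what is compared throughout is the electronic reaction energy at B3LYP-D3(BJ)/def2-SVP; a reaction energy is, for both members, the difference between the separate, relaxed molecules of the two sides, left-hand side subtracted from right-hand side.

For the reaction energy in the gas phase the calculation returns -56.5 kcal/mol for the isopropyl member and -55.4 kcal/mol for the 2-furyl member, so that the isopropyl member lies 1.1 kcal/mol lower.

The reaction energies in a conductor-like polarizable continuum model of toluene are -54.7 kcal/mol (the isopropyl member) and -53.9 kcal/mol (the 2-furyl member); the two differ by 0.8 kcal/mol: too close to call.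

Run the 2-furyl member's reaction forwards and the isopropyl member's backwards, on paper: the energy of that exchange is the 2-furyl member's reaction energy less the isopropyl member's.

The shifts from the gas phase to the conductor-like model of toluene are +1.8 kcal/mol (the isopropyl member) and +1.5 kcal/mol (the 2-furyl member); the difference between the two changes by 0.3 kcal/mol, from +1.1 kcal/mol to +0.8 kcal/mol.

Within the class (112 counted pairs from 141 reactions), the median sizes are 1.4 kcal/mol for the shift of a reaction energy and 0.3 kcal/mol for the change of a difference; in eight pairs out of ten the change stays at 0.7 kcal/mol or less; ranking is possible in the gas phase for 76 pairs: in the conductor-like model of toluene the ranking comes out the same in 74, opposite in none, too close to call in 2; that count includes this pair.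

For a pair of the class that was not counted, carry the difference in the gas phase over unchanged; eight times out of ten the difference in the conductor-like model of toluene lies within 0.7 kcal/mol of that; the ranking is kept in 74 of 76 ranked pairs; single reaction energies are shifted at least twice as much, 1.4 kcal/mol against 0.3 kcal/mol in the median; the counts compare one setting with the other and give no verdict on the continuum model.

In this pair the difference changes by 0.3 kcal/mol, within the rule's 0.7 kcal/mol; in the gas phase the lower reaction energy belongs to the isopropyl member; in the conductor-like model of toluene the call is too close.

How often such an estimate holds was counted on some computed cases of the class; for further cases it may hold less often.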